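The structure is `[CH2:7]1[CH2:9][C@H:2]([CH2:8][N:3]([CH2:1]1)[CH2:4][CH2:6]NC(=O)c1c2cccc(C)c2cc(c1)OC)[OH:5]`. At one end a methoxy group sits on a naphthalene core, and the ring that carries it also bears a carboxamide, while a methyl group sits on the other ring of the core. The amide nitrogen leads through the methylene groups C6 and C4 to N3, where the chain enters a saturated ring. The source of both geometries and energies is OrbMol v2, which is a neural network potential. That ring runs C1-C7-C9-C2-C8-N3, with N3 bonded back to C1, and every atom of this loop takes part in the motion. C2 holds the hydroxyl oxygen O5, and C8 stands between C2 and N3, which places the hydroxyl group and the side chain on neighbouring sides of one methylene bridge. The step is a piperidine ring moving out of its chair. The drawing leaves several matters open. Which way do O5 and C4 point at the start? What shape does the ring take at the end of the step? Does the side chain stay still while the ring moves? How does the pucker of the ring develop along the path, and what happens to the geometry at the nitrogen? The chair is the one in which O5 on C2 is axial and C4 on N3 is axial. A chair with an axial group need not be the lower of the ring's two chairs. From the chair the ring passes to a twist-boat. A turn about C4-N3 comes with the motion. In the chair the ring's puckering amplitude is 0.54 Å, at the saddle point 0.54 Å, in the twist-boat 0.74 Å. The total of the bond angles around N3 reads 335° at the saddle, against about 340° in the chair and about 340° in the twist-boat. The potential approximates ωB97M-V with def2-TZVPD. The energies along this path come next. The zero is the first minimum, in gas-phase electronic energy. The ring makes a climb of 9.9 kcal/mol to the saddle point. The barrier is that of a single initial conformer. The step ends 6.6 kcal/mol above its start. From that end point the ring faces a barrier of 3.3 kcal/mol for the way back. The other chair lies beyond this step and was not computed.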